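Keep your eye on the ring of six reacting atoms in which the bonds change, here in the step as drawn: `CO[C:1]([CH:3]=[CH2:9])=[CH2:8].c1ccc([CH:5]=[S:7])cc1>>CO[C:1]1=[CH:3][CH2:9][S:7][C@H:5](c2ccccc2)[CH2:8]1`. The step drawn here, read from left to right, is a hetero-Diels-Alder reaction of a diene with a thiocarbonyl compound.

What do you have on the left? A chain of four carbons, C8, C1, C3 and C9, with double bonds at C8-C1 and C3-C9: that is the diene, `[CH2:9]=[CH:3][C:1](=[CH2:8])OC`. Its partner, `[S:7]=[CH:5]c1ccccc1`, is thiobenzaldehyde, with a double bond between C5 and the sulfur S7. And on the right? One molecule, `CO[C:1]1=[CH:3][CH2:9][S:7][C@H:5](c2ccccc2)[CH2:8]1`, with a ring of six atoms, five carbons and one sulfur. Which bonds are new? C8-C5 forms and C9-S7 forms, and these two close the ring. What is gone? The three double bonds of the left side: C8-C1 drops to a single bond, C3-C9 drops to a single bond, and C5-S7 drops to a single bond. C1-C3 rises to a double bond. What else sits at the reacting atoms? C1 carries a methoxy group, and C8 and C9 are methylene ends; C3 bears one hydrogen, and C5 bears one hydrogen beside its phenyl group. In the product C5 is a stereocentre, drawn with one definite configuration.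

Geometries, harmonic frequencies and energies are all computed at B3LYP-D3(BJ)/def2-SVP in the gas phase; for both reaction energies the reactant side's energy is taken off the product side's: a difference between the separate, relaxed molecules of the two sides; throughout this class two molecules become one. This step has an electronic reaction energy of -35.8 kcal/mol; with zero-point energy it stands at -31.9 kcal/mol: a correction of +3.9 kcal/mol. The correction is a change in zero-point energy, the energy that every vibration keeps even at absolute zero: one molecule made from two has more vibrations than the two had together. For the 30,156 computed steps of whatever class in which two molecules become one, the largest with 28 non-hydrogen atoms, +4.5 kcal/mol is the median correction, and from +3.4 kcal/mol to +5.6 kcal/mol lie four in five; a step of an unknown class can go by the rule by the count of molecules: add 4.5 kcal/mol to its electronic reaction energy, with a margin of 1.1 kcal/mol. That margin comes from the classes counted, most of them cycloadditions, and holds less often outside them. Taken by itself, this class has 160 counted steps with a median correction of +3.9 kcal/mol, and +3.1 kcal/mol to +4.7 kcal/mol holds four in five; this step's own correction lies inside that range. To estimate the reaction energy with zero-point energy of a further step of this class, add 3.9 kcal/mol to its electronic reaction energy and allow a margin of 0.8 kcal/mol (how far that range reaches from its median: at least four in five of the counted steps stay within that margin); a margin here is on the correction alone, not on the reaction energy's own accuracy. For this step the count of molecules alone leads to -31.3 kcal/mol, the calculation to -31.9 kcal/mol: a gap of 0.6 kcal/mol, inside the count's margin of 1.1 kcal/mol. With the class's median, -35.8 kcal/mol plus 3.9 kcal/mol, the estimate for this step, -31.9 kcal/mol, meets the computed value to the tenth; on this step the class's rule is the closer of the two.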